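How high is the barrier of this step, and how far does it differ from one surrounding to another?

Good question, and we can take it slowly, beginning with the drawing: `[CH:4]#[N+:7][O-:8].CC(=O)O[CH:2]=[C:1](C)C>>CC(=O)O[C@H:2]1[CH:4]=[N:7][O:8][C:1]1(C)C`. On the left stands a chain of three heavy atoms. C4 carries one hydrogen and a triple bond to N7, N7 carries a positive formal charge and a single bond to O8, and O8 carries a negative formal charge. Its partner is an alkene with the double bond C2-C1. C2 bears one hydrogen and the oxygen of an acetate group, while C1 bears two methyl groups and no hydrogen. So the two ends of that double bond look different: one has an oxygen on it, the other has two carbon groups.

Now read the right-hand side. A ring of five atoms stands there, running C2, C4, N7, O8, C1 and back to C2. Walking around it shows the new connections. C4 is joined to C2, the carbon with the acetate oxygen, and O8 is joined to C1, the carbon with the two methyl groups. So two bonds form, C4-C2 and O8-C1. In the same step C4-N7 drops to a double bond and C2-C1 drops to a single bond. N7-O8 is drawn as a single bond on both sides, and the formal charges on N7 and O8 are gone from the drawing. The acetate group stays on C2, and the two methyl groups stay on C1.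

At the saddle point between the two sides, the reacting atoms form a ring of five atoms: C4, C2, C1, O8 and N7. Your question is how much energy it takes to reach that saddle point.

Each number in a solvent rests on single points at the gas-phase geometries, in electronic energy at B3LYP-D3(BJ)/def2-SVP, and is set against the gas phase; the barrier is counted from the complex of the two partners; up to 0.5 kcal/mol counts as about the same. The calculation finds a barrier of 19.4 kcal/mol in the gas phase for this step. With the conductor-like model, acetonitrile lowers the barrier by 0.4 kcal/mol; toluene lowers it by 0.2 kcal/mol: both count as about the same as in the gas phase. With SMD, acetonitrile lowers the barrier by 1.1 kcal/mol; toluene lowers it by 0.5 kcal/mol: the second counts as about the same as in the gas phase. Between the conductor-like model and SMD the barrier differs most for acetonitrile: by 0.7 kcal/mol, SMD's being the lower. Charges are IAO charges. The labelled atoms are C4, the carbon bearing one hydrogen in the three-atom chain, N7 and O8 along that chain, and C2 and C1, the two carbons of the alkene; at them C4-C2 and O8-C1 form, C4-N7 drops to a double bond and C2-C1 drops to a single bond, while N7-O8 is drawn single on both sides. Signs aside, the labelled atoms bear 0.13 e less charge at the transition state than at the reactant end of the path. In every 100 steps computed alike whose labelled atoms bear over 0.10 e less charge, signs aside, at the transition state, acetonitrile in the conductor-like model lowers the barrier in 31, raises it in 33 and leaves it about the same in 36: this step belongs to the 36 with about the same barrier; in SMD acetonitrile lowers this step's barrier.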